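Two bonds have to break in `C[N:6](C)[C@@:9]1(CC=O)[N:3]=[N:2]1>>C[N:6](C)[C:9]CC=O.[N:3]#[N:2]`: C9-N3 and C9-N2. The drawn reactant holds a three-membered ring of one carbon and two nitrogens. N3-N2, drawn double in that ring, rises to a triple bond in the departing dinitrogen. C9 also carries N6 with its two methyl groups and a two-carbon chain ending in an aldehyde group; on the right of the arrow these are its only two neighbours.

The step drawn here, read from left to right, is a loss of dinitrogen from a diazirine to a carbene.

What has to be known before anyone quotes a barrier for this? Which kind of energy is meant, counted from which structure, at which level and in which medium? How many numbers can one saddle point carry, and how far apart do they stand?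

Fix the terms first: barriers are counted from the reactant at its lowest located minimum; unless something else is named they are given in electronic energy, in the gas phase, at ωB97M-V/def2-TZVP//B3LYP-D3(BJ)/def2-SVP. On those terms the calculation assigns the saddle point a 20.0 kcal/mol barrier in electronic energy above the reactant at its lowest located minimum at ωB97M-V/def2-TZVP//B3LYP-D3(BJ)/def2-SVP in the gas phase.

Is that bare electronic figure the one to quote? The vibrations have to be counted next. With zero-point energy included, the saddle point carries an 18.9 kcal/mol barrier in electronic energy with zero-point energy above the reactant at its lowest located minimum at ωB97M-V/def2-TZVP//B3LYP-D3(BJ)/def2-SVP in the gas phase. Enthalpy brings a 19.0 kcal/mol barrier in enthalpy above the reactant at its lowest located minimum at ωB97M-V/def2-TZVP//B3LYP-D3(BJ)/def2-SVP in the gas phase. Free energy with harmonic vibrations gives an 18.6 kcal/mol barrier in free energy (harmonic, 1 atm) above the reactant at its lowest located minimum at ωB97M-V/def2-TZVP//B3LYP-D3(BJ)/def2-SVP in the gas phase.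

The treatment of low modes after Grimme places each vibration's entropy between that of a harmonic oscillator and that of a free rotor, the softer vibrations closer to the rotor, and leaves zero-point energy and enthalpy harmonic. Treated that way, the step has an 18.6 kcal/mol barrier in free energy (low modes after Grimme, 1 atm) above the reactant at its lowest located minimum at ωB97M-V/def2-TZVP//B3LYP-D3(BJ)/def2-SVP in the gas phase.

One choice remains, the standard state. Harmonic vibrations at the other standard state give an 18.6 kcal/mol barrier in free energy (harmonic, 1 M) above the reactant at its lowest located minimum at ωB97M-V/def2-TZVP//B3LYP-D3(BJ)/def2-SVP in the gas phase. Low modes after Grimme at that same state give an 18.6 kcal/mol barrier in free energy (low modes after Grimme, 1 M) above the reactant at its lowest located minimum at ωB97M-V/def2-TZVP//B3LYP-D3(BJ)/def2-SVP in the gas phase.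

All of this stands at one level. What do other levels say of the same structures? Keeping the structures of the saddle point and of the minima on both sides as B3LYP-D3(BJ)/def2-SVP gave them, the barrier in electronic energy above the reactant at its lowest located minimum in the gas phase is 15.7 kcal/mol at B3LYP-D3(BJ)/def2-SVP, 14.3 kcal/mol at B3LYP-D3(BJ)/6-31G(d), 22.0 kcal/mol at M06-2X/6-311+G(d,p), 19.7 kcal/mol at ωB97X-D/6-311+G(d,p) and 20.0 kcal/mol at ωB97M-V/def2-TZVP.

How far does each stand from the level that supplied the geometries? In one case, in electronic energy in the gas phase, the change from B3LYP-D3(BJ)/def2-SVP to B3LYP-D3(BJ)/6-31G(d)//B3LYP-D3(BJ)/def2-SVP lowers the barrier, counted from the reactant at its lowest located minimum, by 1.4 kcal/mol. In another, in electronic energy in the gas phase, the change from B3LYP-D3(BJ)/def2-SVP to M06-2X/6-311+G(d,p)//B3LYP-D3(BJ)/def2-SVP raises the barrier, counted from the reactant at its lowest located minimum, by 6.3 kcal/mol. In a third, in electronic energy in the gas phase, the change from B3LYP-D3(BJ)/def2-SVP to ωB97X-D/6-311+G(d,p)//B3LYP-D3(BJ)/def2-SVP raises the barrier, counted from the reactant at its lowest located minimum, by 4.0 kcal/mol.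

Where does the step lead? The step has a reaction energy of -18.5 kcal/mol in electronic energy between the minima at the two ends of the path at B3LYP-D3(BJ)/def2-SVP in the gas phase. The reaction has a reaction energy of -23.3 kcal/mol in electronic energy between the minima at the two ends of the path at ωB97M-V/def2-TZVP//B3LYP-D3(BJ)/def2-SVP in the gas phase.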